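Notes to self on `OC[CH:4]=[O:6].O=[NH:3]>>O=[N:3][O:6][CH2:4]CO`. Start with what the drawing shows. The aldehyde `[O:6]=[CH:4]CO` has its carbonyl carbon C4 double-bonded to O6; C4 also carries one hydrogen and a hydroxymethyl group. The partner `[NH:3]=O` is tiny: N3 is double-bonded to an oxygen and holds H3, nothing else. In the product `O=[N:3][O:6][CH2:4]CO` the nitrogen is attached to O6, and H3 has ended up on C4, which now holds two hydrogens. The hydroxymethyl group and the nitrogen-oxygen double bond are drawn the same on both sides.

The bookkeeping of bonds: C4-H3 forms, O6-N3 forms, N3-H3 breaks, and C4-O6 drops to a single bond. The reacting atoms C4, O6, N3 and H3 make a ring of four atoms at the transition state.

Before any numbers, here is what a forecaster working from the structures alone expected. The forecaster reasoned that a four-centre addition across a carbonyl group should be costly, since the hydrogen would have to travel along a bent, poorly aligned line. It thought the cost should be eased by a weak bond between N3 and H3 and by an oxygen lone pair that could engage the nitrogen readily. The hydroxymethyl group was expected to stay a spectator. On the sequence, the forecaster pictured the heavy-atom contact developing at the start, and it expected the hydrogen to swing over to carbon only afterwards. The forecaster argued that H3 would be pulled off N3 while still too distant from C4 to bond, so the breaking should run ahead of the forming. From this it expected two distinguishable stages through one transition state, and that transition state should be central, with the hydrogen in flight.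

Now the calculation. Conventions, so I don't mix things up afterwards: unless something else is named, an energy here is an electronic energy at B3LYP-D3(BJ)/def2-SVP in the gas phase, and a barrier is counted from the complex of the two partners; and the bond orders are of Wiberg's kind, in the IAO basis.

Where does the top of the path lie, and where is H3 there? The transition state lies at 22% of the stretch of the path in which the bonds change. The thing to look at in the four-membered ring is the hydrogen between its two hosts, next to the nitrogen-oxygen contact: at 22% of the stretch of the path in which the bonds change the electronic energy at B3LYP-D3(BJ)/def2-SVP in the gas phase is 32.2 kcal/mol above the complex of the two partners, with C4-H3 at 1.35 Å (bond order 0.45), O6-N3 at 2.10 Å (0.34), N3-H3 at 1.44 Å (0.41). By these bond orders C4-H3 is ahead of O6-N3, so the guess that the heavy-atom contact would develop first does not hold. For the hydrogen's two bonds, N3-H3 and C4-H3 are about equally far along at the transition state.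

That brings up the sequence. The blind forecast that N3-H3 would change before C4-H3 along the path does not hold: along the path N3-H3 and C4-H3 change together. On the position of the saddle point, the forecast that the transition state would be central holds: judged by how far the bond changes have come, the transition state is central. The forecast that the path would run in two stages does not hold: the path has a single stage.

How high is the climb? The path's own top corresponds to a barrier in electronic energy above the complex of the two partners at B3LYP-D3(BJ)/def2-SVP in the gas phase that comes to 32.2 kcal/mol. A single point on the same geometry yields a barrier in electronic energy above the complex of the two partners at ωB97M-V/def2-TZVP//B3LYP-D3(BJ)/def2-SVP in the gas phase that comes to 37.6 kcal/mol. As to the height, the blind forecast of 31.0 kcal/mol for the barrier in electronic energy above the complex of the two partners at B3LYP-D3(BJ)/def2-SVP in the gas phase was 1.2 kcal/mol too low, which counts as a hit.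

What remains is the product end, where the bond to check is the one between O6 and N3, alongside the distance of H3 from its old host: at 98% of the stretch of the path in which the bonds change the electronic energy at B3LYP-D3(BJ)/def2-SVP in the gas phase is 7.9 kcal/mol above the complex of the two partners, with C4-H3 at 1.10 Å (bond order 0.93), O6-N3 at 1.51 Å (0.88), N3-H3 at 2.23 Å (0.02).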